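A forecast of this step begins with the drawn structures, the bonds that change, the level, the medium and the question asked; it has no number of the calculation in view. Partner A is `[CH2:9]=[CH2:3]`, which bears C3, H3, H9 and C9, and partner B is `[H]/[N:1]=[N:7]\N=C`, which bears N1 and N7. In partner B, N1 carries one hydrogen and is doubly bonded to N7, and N7 is joined to the nitrogen of a methyleneamino group. In partner A, C3 and C9 are joined by a double bond, H3 is bonded to C3 and H9 is bonded to C9. Two hydrogens move across from one partner to the other: N7-H3 and N1-H9 form, and C3-H3 and C9-H9 break. The reacting atoms C3, H3, N7, N1, H9 and C9 form a ring of six atoms at the transition state. In the drawn products C3 and C9 are joined by a triple bond and N7-N1 drops to a single bond. The nitrogen product carries the former H3 on N7, and N1 there bears two hydrogens, the former H9 among them.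

From these structures the forecaster reasoned that turning a carbon-carbon double bond into a triple bond by loss of two hydrogens would cost a great deal. It thought that saturating the nitrogen-nitrogen double bond would recover only part of that cost. The step should therefore be clearly endothermic. The forecaster reasoned that the barrier should be the cost of such a hydrogen transfer in its exothermic direction with that endothermicity added on top. An endothermic step of this kind was expected to have a late transition state. The forecaster judged that the methyleneamino group would make N7 a less willing acceptor of a hydrogen than the terminal N1. The transfer to N1 should be further advanced than the transfer to N7, and N1-H9 was expected to be the shorter of the two forming bonds. The forecaster concluded with one figure for the barrier and one length for each of the two forming bonds.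

Now to the calculation. The path runs in one stage, and the saddle point has a single imaginary frequency of 1320i cm-1. From here on, energies are given in electronic energy at M06-2X/def2-TZVP//B3LYP-D3(BJ)/def2-SVP in the gas phase, unless something else is named, and a barrier is counted from the complex of the two partners. The overall energy change of the step comes out as a 21.1 kcal/mol reaction energy in electronic energy between the minima at the two ends of the path at M06-2X/def2-TZVP//B3LYP-D3(BJ)/def2-SVP in the gas phase. The climb to the saddle point is the next question. The barrier in electronic energy above the complex of the two partners in the gas phase, always with the saddle point and the minima on both sides as optimised at B3LYP-D3(BJ)/def2-SVP, comes to 55.9 kcal/mol at B3LYP-D3(BJ)/def2-SVP, 64.7 kcal/mol at ωB97M-V/def2-TZVP and 62.0 kcal/mol at M06-2X/def2-TZVP. The blind forecast of 47.0 kcal/mol for the barrier in electronic energy above the complex of the two partners at M06-2X/def2-TZVP//B3LYP-D3(BJ)/def2-SVP in the gas phase was 15.0 kcal/mol too low.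

The frontier orbitals come next. Partner A brings the HOMO of partner A at -7.5 eV at B3LYP-D3(BJ)/def2-SVP and the LUMO of partner A at 0.1 eV at B3LYP-D3(BJ)/def2-SVP. Partner B brings the HOMO of partner B at -6.9 eV at B3LYP-D3(BJ)/def2-SVP and the LUMO of partner B at -2.2 eV at B3LYP-D3(BJ)/def2-SVP. The gap from the HOMO of partner B to the LUMO of partner A at B3LYP-D3(BJ)/def2-SVP, 7.1 eV, is larger than the gap from the HOMO of partner A to the LUMO of partner B at B3LYP-D3(BJ)/def2-SVP, 5.3 eV. Charge flow is the following item, and here bond orders are Wiberg bond orders in the IAO basis and charges are IAO charges, at B3LYP-D3(BJ)/def2-SVP. Partner A has given up 0.24 e of charge at the transition state, and partner B has taken up 0.24 e of charge at the transition state. On the nitrogen side the calculation has -0.21 e on N1 at the reactant end of the path and -0.33 e on N1 at the transition state. For the neighbouring atom the values are -0.01 e on N7 at the reactant end of the path and -0.12 e on N7 at the transition state. The two migrating atoms carry 0.14 e on H3 at the reactant end of the path and 0.18 e on H3 at the transition state, and then 0.15 e on H9 at the reactant end of the path and 0.21 e on H9 at the transition state.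

The distances in the ring are the next matter. On the side of partner A, the two breaking bonds begin with C3-H3 measuring 1.09 Å at the reactant end of the path and C9-H9 measuring 1.09 Å. The optimised saddle point has C3-H3 measuring 1.34 Å at the transition state and C9-H9 measuring 1.63 Å. On the nitrogen side the terminal atom shows N1-H9 measuring 1.11 Å. The forecast of 1.28 Å for N1-H9 was 0.17 Å too long. Across the ring comes N7-H3 measuring 1.29 Å. The forecast of 1.36 Å for N7-H3 was 0.07 Å too long, which counts as a hit. Completion of the two transfers gives N7-H3 measuring 1.03 Å at the product end of the path and N1-H9 measuring 1.02 Å.

The motion across the saddle point divides among the four bonds. N7-H3 makes up 44% of the stretching of the four forming and breaking bonds in the imaginary mode, and C3-H3 makes up 42% of the stretching of the four forming and breaking bonds in the imaginary mode. N1-H9 makes up 5% of the stretching of the four forming and breaking bonds in the imaginary mode, and C9-H9 makes up 10% of the stretching of the four forming and breaking bonds in the imaginary mode.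

The electronic side of the ring remains. The forming side has N7-H3 with a bond order of 0.47 at the transition state and N1-H9 with a bond order of 0.71. The breaking side has C3-H3 with a bond order of 0.44 and C9-H9 with a bond order of 0.21. The two heavy-atom links show C3-C9 with a bond order of 2.40 and N7-N1 with a bond order of 1.24. N7-H3 stands at 53% of its change in bond order, and C3-H3 stands at 54% of its change in bond order. N1-H9 stands at 77% of its change in bond order, and C9-H9 stands at 78% of its change in bond order. On average the four forming and breaking bonds stand at 65% of their change in bond order. The blind forecast that the transition state would be late holds: the saddle point is late.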